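In the sulfide `COC(=O)C[S:8]C` the reacting sulfur S8 carries a methyl group and a methylene group, and that methylene bears the ester group. In the peracid `[O:3]=[C:7]([O:6][OH:5])C1CC1` the peroxide chain runs from C7 through O6 to O5, and O5 holds H5. C7 is the carbonyl carbon, with O3 as its carbonyl oxygen and the cyclopropane ring as its other neighbour. As drawn, the step is `COC(=O)C[S:8]C.C1CC1[C:7](=[O:3])[O:6][OH:5]>>COC(=O)C[S@:8](C)=[O:5].C1CC1[C:7]([OH:3])=[O:6]`. The step drawn here, read from left to right, is an oxidation of a sulfide or thiophene at sulfur by a peracid. In the drawing, S8-O5 forms and H5-O3 forms, while O5-O6 breaks and O5-H5 breaks. On the acid side, O6-C7 rises to a double bond and C7-O3 drops to a single bond.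

The forecaster reasoned that the ester group would lower the nucleophilicity of S8 somewhat. It expected the cyclopropyl peracid to behave like an ordinary aliphatic peracid. It reasoned that the barrier should rise with the deactivation of the sulfur. The forecaster argued that O5-O6 would have to stretch for O5 to pass to S8. It expected H5 to stay mostly on O5 at that stage and to shift toward O3 after peroxide cleavage, so O5-O6 should change before H5-O3. The forecaster concluded that the peroxide bond should be partly broken at a central transition state. The proton shift was expected to trail within a single event with no intermediate, so the path should run in one stage.

As a convention, barriers are counted from the complex of the two partners; unless something else is named they are given in electronic energy, in the gas phase, at B3LYP-D3(BJ)/def2-SVP. The bond orders are of Wiberg's kind, in the IAO basis and the charges are IAO charges.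

Along the path, the atoms to look at are S8 and O5. 2% into the stretch of the path in which the bonds change, the electronic energy at B3LYP-D3(BJ)/def2-SVP in the gas phase stands at 7.6 kcal/mol above the complex of the two partners; S8-O5 is 2.54 Å long (bond order 0.09), H5-O3 is 1.77 Å long (0.09), O5-H5 is 0.99 Å long (0.75), O5-O6 is 1.48 Å long (0.89).

Where does the transition state lie? The transition state comes at 41% of the stretch of the path in which the bonds change. The climb to that point comes out as a 14.2 kcal/mol barrier in electronic energy above the complex of the two partners at B3LYP-D3(BJ)/def2-SVP in the gas phase. Beside it stands a 21.9 kcal/mol barrier in electronic energy above the complex of the two partners at ωB97M-V/def2-TZVP//B3LYP-D3(BJ)/def2-SVP in the gas phase. The blind forecast of 17.0 kcal/mol for the barrier in electronic energy above the complex of the two partners at B3LYP-D3(BJ)/def2-SVP in the gas phase came out 2.8 kcal/mol too high. On the placing of the saddle point, the blind forecast that the transition state would be central does not hold: judged by how far the bond changes have come, the transition state is early.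

Do the bonds change together or one after the other? The forecast that O5-O6 would change before H5-O3 along the path holds: along the path H5-O3 lags behind O5-O6. For these two bonds, O5-O6 reaches half of its change at 42% of the stretch of the path in which the bonds change, and H5-O3 reaches half of its change at 89% of that stretch. At the saddle point itself, at the transition state, H5-O3 is less advanced than O5-O6. Two further bonds belong beside these: S8-O5 reaches half of its change at 53% of the stretch of the path in which the bonds change, and O5-H5 reaches half of its change at 90% of that stretch. For the proton, along the path H5-O3 and O5-H5 change together. The blind forecast that the path would run in one stage holds: along the path the bonds change in one stage.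

Then the bond to look at is O5-O6. 50% into the stretch of the path in which the bonds change, the electronic energy at B3LYP-D3(BJ)/def2-SVP in the gas phase stands at 13.6 kcal/mol above the complex of the two partners; S8-O5 is 2.05 Å long (bond order 0.55), H5-O3 is 1.64 Å long (0.15), O5-H5 is 1.01 Å long (0.71), O5-O6 is 1.93 Å long (0.40).

The point at 50% of that stretch is not the path's end: its energy stands 52.6 kcal/mol above the minimum at the product end of the path. The calculation gives a reaction energy in electronic energy between the minima at the two ends of the path at B3LYP-D3(BJ)/def2-SVP in the gas phase that comes to -39.0 kcal/mol. Oxidised sulfur needs a larger basis than def2-SVP. With the geometries unchanged, a better level, ωB97M-V/def2-TZVP, gives this step a reaction energy of -49.2 kcal/mol.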